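`c1[cH:3][cH:4][n:2][nH:7]1`

Student: What happens to this hydrogen shift in the pyrazole ring when a methoxy group is placed on C4?

Tutor: Begin with the bonds. C4-H3 forms and C3-H3 breaks, and H3 passes from one ring carbon to its neighbour. In the hydrogen member this reads `c1[cH:3][cH:4][n:2][nH:7]1>>C1=[C+:3][CH2:4][N-:2][NH:7]1`, starting from `c1cn[nH]c1`. In the methoxy member it reads `CO[c:4]1[n:2][nH:7]c[cH:3]1>>CO[C@H:4]1[N-:2][NH:7]C=[C+:3]1`, starting from `CO[c:4]1[cH:3]c[nH:7][n:2]1`. The one thing changed is the group on C4: a hydrogen in one case, a methoxy group in the other. That group sits directly on a reacting atom, the carbon that receives H3. In the drawn products C3 carries a formal positive charge and N2 a formal negative one.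

Three questions are open. How high is each barrier? How do the two bonds to H3 look at each transition state? Where does each step end?

For the energies a convention is needed: barriers are counted from the minimum at the reactant end of the path; unless something else is named they are given in electronic energy, in the gas phase, at ωB97M-V/def2-TZVP//B3LYP-D3(BJ)/def2-SVP. With that fixed, the calculation finds that going from the hydrogen member to the methoxy member raises the barrier in electronic energy above the minimum at the reactant end of the path at ωB97M-V/def2-TZVP//B3LYP-D3(BJ)/def2-SVP in the gas phase by 6.7 kcal/mol, from 85.8 kcal/mol to 92.5 kcal/mol.

Now the transition states. The methoxy group stands on C4. The bond to ask about next is C4-H3, and in the optimised structures C4-H3 at the transition state of the hydrogen member, 1.17 Å, and that bond at the transition state of the methoxy member, 1.17 Å, are about the same. Then comes the bond that H3 leaves, where C3-H3 at the transition state of the hydrogen member, 1.56 Å, is shorter than that bond at the transition state of the methoxy member, 1.69 Å.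

How far has each bond come? A word on terms: by bond order is meant the Wiberg bond order in the IAO basis, by charge the IAO charge, at B3LYP-D3(BJ)/def2-SVP. In the hydrogen case C3-H3 and C4-H3 are about equally far along at the transition state of the hydrogen member, and in the other C3-H3 and C4-H3 are about equally far along at the transition state of the methoxy member. As for the place on the path, the transition state is late in both members.

What charge sits on the reacting atoms? On the substituted carbon, the charge on C4 at the transition state of the methoxy member, 0.18 e, is more positive than that at the transition state of the hydrogen member, -0.15 e. On its neighbour, the charge on C3 at the transition state of the hydrogen member, -0.35 e, is more negative than that at the transition state of the methoxy member, -0.32 e. On the migrating atom, the charge on H3 at the transition state of the methoxy member, 0.21 e, is more negative than that at the transition state of the hydrogen member, 0.26 e.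

Where does the step end? At the far end of the path, the reaction energy in electronic energy between the minima at the two ends of the path at ωB97M-V/def2-TZVP//B3LYP-D3(BJ)/def2-SVP in the gas phase for the methoxy member, 92.1 kcal/mol, is higher than that for the hydrogen member, 82.3 kcal/mol.

Which distance at the transition state goes with the barrier?

In this pair the lower barrier in electronic energy above the minimum at the reactant end of the path at ωB97M-V/def2-TZVP//B3LYP-D3(BJ)/def2-SVP in the gas phase goes with the shorter C3-H3 distance at the transition state.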